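Two bonds have to be made in `CC(=O)/[CH:9]=[N+:6](/C)[O-:1].C/[CH:2]=[CH:4]/CC#N>>CC(=O)[C@H:9]1[N:6](C)[O:1][C@H:4](CC#N)[C@H:2]1C`: C9-C2 and O1-C4. As drawn, from left to right, this step is a 1,3-dipolar cycloaddition of a nitrone to an alkene. Reading the drawing, C9 carries the acetyl group and is double-bonded to N6, which also holds a methyl group and O1. On the other partner, C2 carries a methyl group, and C4 carries a methylene bearing the cyano group. C9-N6 drops to a single bond, and C2-C4 drops to a single bond. The new ring in the product runs C9, N6, O1, C4, C2 and back to C9, five atoms in all.

Between the two sides lies a saddle point, and there the reacting atoms form a ring of five atoms. This saddle point is the exo one, with the acetyl carbonyl group s-trans to the reacting C9-N6 double bond. It and the minima on both sides were optimised at B3LYP-D3(BJ)/def2-SVP in the gas phase; every other level here is a single point on those geometries.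

What does a chemist planning this step want to know? How high is the barrier, how much energy comes out, and how far does each number differ from one level to the next?

Unless something else is named, an energy here is an electronic energy at B3LYP-D3(BJ)/def2-SVP in the gas phase and a barrier is counted from the separated molecules. The climb to the saddle point comes to a 9.9 kcal/mol barrier at B3LYP-D3(BJ)/def2-SVP in the gas phase, in electronic energy, above the separated molecules. The whole step shows a reaction energy of -27.4 kcal/mol at B3LYP-D3(BJ)/def2-SVP in the gas phase, in electronic energy, between the separate, relaxed molecules of the two sides.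

Each further level now gets the same three questions: what barrier, what reaction energy, what shift against the starting barrier? The first single point brings a 21.3 kcal/mol barrier at B3LYP/6-31G(d)//B3LYP-D3(BJ)/def2-SVP in the gas phase, in electronic energy, above the separated molecules. For the whole step it brings a reaction energy of -18.5 kcal/mol at B3LYP/6-31G(d)//B3LYP-D3(BJ)/def2-SVP in the gas phase, in electronic energy, between the separate, relaxed molecules of the two sides. Set against B3LYP-D3(BJ)/def2-SVP, B3LYP/6-31G(d)//B3LYP-D3(BJ)/def2-SVP raises the barrier, counted from the separated molecules, by 11.4 kcal/mol; both barriers are in electronic energy in the gas phase.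

Now keep that basis set and change the functional. This pairing brings an 11.2 kcal/mol barrier at M06-2X/6-31G(d)//B3LYP-D3(BJ)/def2-SVP in the gas phase, in electronic energy, above the separated molecules. The whole step shows a reaction energy of -38.0 kcal/mol at M06-2X/6-31G(d)//B3LYP-D3(BJ)/def2-SVP in the gas phase, in electronic energy, between the separate, relaxed molecules of the two sides. Set against B3LYP-D3(BJ)/def2-SVP, M06-2X/6-31G(d)//B3LYP-D3(BJ)/def2-SVP raises the barrier, counted from the separated molecules, by 1.3 kcal/mol; both barriers are in electronic energy in the gas phase.

Next, keep that functional and change the basis set. The climb now comes to a 16.4 kcal/mol barrier at M06-2X/def2-TZVP//B3LYP-D3(BJ)/def2-SVP in the gas phase, in electronic energy, above the separated molecules. For the whole step there is a reaction energy of -30.6 kcal/mol at M06-2X/def2-TZVP//B3LYP-D3(BJ)/def2-SVP in the gas phase, in electronic energy, between the separate, relaxed molecules of the two sides. Set against B3LYP-D3(BJ)/def2-SVP, M06-2X/def2-TZVP//B3LYP-D3(BJ)/def2-SVP raises the barrier, counted from the separated molecules, by 6.5 kcal/mol; both barriers are in electronic energy in the gas phase.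

Finally, keep that basis set and change the functional once more. This pairing brings a 14.2 kcal/mol barrier at PBE0-D3(BJ)/def2-TZVP//B3LYP-D3(BJ)/def2-SVP in the gas phase, in electronic energy, above the separated molecules. The whole step shows a reaction energy of -28.6 kcal/mol at PBE0-D3(BJ)/def2-TZVP//B3LYP-D3(BJ)/def2-SVP in the gas phase, in electronic energy, between the separate, relaxed molecules of the two sides. Set against B3LYP-D3(BJ)/def2-SVP, PBE0-D3(BJ)/def2-TZVP//B3LYP-D3(BJ)/def2-SVP raises the barrier, counted from the separated molecules, by 4.3 kcal/mol; both barriers are in electronic energy in the gas phase.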